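Notes to self on the isocyanide-to-nitrile shift, written out so I can rebuild it from the drawing alone.

Reactant end of the path: `[C-:9]#[N+:8][c:4]1cccc(Cl)c1`. The ring is six-membered, all carbon, with a chlorine on one ring atom. The second substituent is the isocyano group, and it stands on C4, with one ring carbon between C4 and the carbon that bears chlorine, so the two groups are meta to each other. The group is attached through N8, which carries the formal plus charge, and its outer atom C9 carries the formal minus charge.

Product end: `[N:8]#[C:9][c:4]1cccc(Cl)c1`. Same ring, same chlorine, same meta relation. The difference lies in which end of the group stands on C4: now it is C9, and N8 is the outer atom. The drawn product carries formal charges nowhere. With labels, the whole change is `Clc1ccc[c:4]([N+:8]#[C-:9])c1>>Clc1ccc[c:4]([C:9]#[N:8])c1`.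

Reading the two drawings against each other, one bond forms and one breaks: C4-C9 forms, C4-N8 breaks. N8 and C9 stay joined to each other at both ends, and the chlorine appears on neither list. So all the action is centred on one ring carbon and the two atoms of one group.

Open questions, to keep in front of me while walking the path. How high is the barrier? Where on the path does the transition state lie? Is there any resting place between the two ends? Do the two bonds change together or one after the other?

Conventions, once, for everything below: barriers are counted from the minimum at the reactant end of the path; unless something else is named they are given in electronic energy, in the gas phase, at B3LYP-D3(BJ)/def2-SVP. And for the other column of numbers, the bond orders are of Wiberg's kind, in the IAO basis.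

At each stop I want the same three things: the energy, and the length and bond order of each of the two bonds at C4. The place to start is near the opening of the stretch, with C4 and the two atoms around it. 3% into the stretch of the path in which the bonds change, the electronic energy at B3LYP-D3(BJ)/def2-SVP in the gas phase stands at 19.3 kcal/mol above the minimum at the reactant end of the path; C4-C9 is 2.27 Å long (bond order 0.05), C4-N8 is 1.42 Å long (0.97).

Next stop is the top of the climb, the structure that carries the barrier. On the question of its place, the transition state comes at 62% of the stretch of the path in which the bonds change. Reading the same structure by its bonds, judged by how far the bond changes have come, the transition state is late. The saddle point carries a 42.3 kcal/mol barrier in electronic energy above the minimum at the reactant end of the path at B3LYP-D3(BJ)/def2-SVP in the gas phase. Beside it stands a 37.3 kcal/mol barrier in electronic energy above the minimum at the reactant end of the path at ωB97M-V/def2-TZVP//B3LYP-D3(BJ)/def2-SVP in the gas phase.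

Now the resting-place question, for the whole path between the ends. The path runs in one stage.

For the two bonds, each gets its own marker on the stretch. C4-C9 reaches half of its change at 54% of the stretch of the path in which the bonds change. As for the bond that breaks, C4-N8 reaches half of its change at 57% of that stretch.

One stop remains, past the saddle point on the way to the product end, and again the thing to read is C4 with its two bonds. 74% into the stretch of the path in which the bonds change, the electronic energy at B3LYP-D3(BJ)/def2-SVP in the gas phase stands at 40.2 kcal/mol above the minimum at the reactant end of the path; C4-C9 is 1.58 Å long (bond order 0.81), C4-N8 is 1.92 Å long (0.28).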